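`C[C:8](=[O:10])[CH:2]=[C:6]=[O:5].C[C:4]#[CH:3]>>C[c:8]1[o:10][cH:3][c:4](C)[c:6](=[O:5])[cH:2]1`

`C1CCC([C:8]([CH:2]=[C:6]=[O:5])=[O:10])C1.C[C:4]#[CH:3]>>C[c:4]1[c:6](=[O:5])[cH:2][c:8](C2CCCC2)[o:10][cH:3]1`

As drawn, from left to right, either reaction is a [4+2] cycloaddition of an alpha-oxoketene with an alkyne to a 4H-pyran-4-one.

Same in both: the alkyne is propyne, with a hydrogen on C3 and a methyl group on C4. The other partner is an alpha-oxoketene: C2 carries one hydrogen and links the ketene carbon C6, which holds O5, to the ketone carbon C8, which holds O10. The reacting stretch of this partner runs O10, C8, C2, C6, and its two ends meet the two alkyne carbons. Two bonds form, O10-C3 and C6-C4, and no bond breaks. Within the new ring, C8-C2 rises to a double bond, O10-C8 drops to a single bond, C2-C6 drops to a single bond and C3-C4 drops to a double bond. The one group that is changed sits on C8: the methyl member has a methyl group there, the cyclopentyl member a cyclopentyl group attached through one of its ring carbons. C8 forms no new bond itself, but it is directly bonded to O10, one end of a forming bond. Each product is a six-membered ring with one ring oxygen and a ketone carbonyl across from it. In both products, C4 carries the methyl group from propyne, and C8 carries the changed group.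

The kind of energy and the level stay the same throughout: electronic energy, at B3LYP-D3(BJ)/def2-SVP; no lower barrier is named where the two lie within 1.0 kcal/mol; either member's barrier starts from the separated molecules; the geometries come from the gas phase for both media. For the methyl member the barrier in the gas phase is 16.5 kcal/mol, for the cyclopentyl member it is 18.1 kcal/mol; the methyl member's is the lower by 1.6 kcal/mol. In a conductor-like polarizable continuum model of acetonitrile, the methyl member has a barrier of 20.1 kcal/mol and the cyclopentyl member one of 21.1 kcal/mol; at 1.0 kcal/mol apart the two are too close to call. The barriers move by +3.6 kcal/mol for the methyl member and by +3.0 kcal/mol for the cyclopentyl member between the gas phase and the conductor-like model of acetonitrile: the gap (the cyclopentyl member's barrier less the methyl member's) goes from +1.6 kcal/mol to +1.0 kcal/mol and so moves by 0.6 kcal/mol. Across 299 counted pairs of 216 reactions in this class, barriers move by 2.6 kcal/mol in the median, gaps by 0.4 kcal/mol, each taken without its sign; in eight of ten pairs the gap moves by 0.7 kcal/mol at most; counted over the 196 pairs whose gap is called in the gas phase: the same order in the conductor-like model of acetonitrile in 170, the other order in 2, too close to call in 24; the count holds this pair too. Where a further pair of the class comes in, the estimate of the gap in the conductor-like model of acetonitrile is the gap in the gas phase, to within 0.7 kcal/mol in eight cases of ten; against a gap's 0.4 kcal/mol, a barrier's own median move is 2.6 kcal/mol: twice as much or more; the 0.7 kcal/mol comes from the spread of the gaps' moves and holds nothing of the error of the continuum model. This pair's gap moves by 0.6 kcal/mol, within the 0.7 kcal/mol that eight of ten keep; the order of the two is called in the gas phase and too close to call in the conductor-like model of acetonitrile.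

How often such an estimate holds was counted on some computed cases of the class; for further cases it may hold less often.

Outside that comparison, on the same geometries, the more reliable ωB97M-V/def2-TZVP gives gas-phase barriers of 25.0 kcal/mol for the methyl member and 25.8 kcal/mol for the cyclopentyl member.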